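Reaction for these notes: `C[C:8](C)([CH2:9][O:6]O)[CH2:1]N>>C[C:8](C)([O:6]O)[CH2:9][CH2:1]N`.

The forecaster's first thought was that two groups would swap places between the adjacent carbons C8 and C9 in one motion. It pictured C1 of the aminomethyl group moving from C8 to C9 and O6 of the hydroperoxy group moving from C9 to C8.

Reading the drawing myself: in the reactant, C8 carries two methyl groups plus C1 and C9, C9 carries O6, and C1 carries the amine nitrogen. So C9-C1 and C8-O6 form, while C8-C1 and C9-O6 break. The amine stays on C1 throughout, and the hydroperoxy group keeps its oxygen-oxygen bond. Neither structure as drawn contains a ring.

The forecaster reasoned that nothing here would be a radical or an ion, so all four atoms should be partially bonded at once in a single four-center array. It argued that two strong bonds would be weakened together and that neither migrating group would have a low-lying orbital to stabilize the bridging position. The forecaster thought that lone pairs on the oxygen should help the bridging somewhat. The forecaster concluded that this double shift would have to pay for both weakened bonds at once, and it reasoned its way from that to a figure for the barrier.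

The forecaster judged that the tertiary product and the primary reactant would be roughly equal in stability, and it concluded that the transition state should sit near the midpoint of the path. It reasoned that C9-C1 and C9-O6 should be stretched by similar amounts, with C9-O6 slightly shorter than C9-C1.

Now the calculation, and the question of how high the saddle point stands. Energies are given in electronic energy at ωB97M-V/def2-TZVP//B3LYP-D3(BJ)/def2-SVP in the gas phase, unless something else is named, and a barrier is counted from the minimum at the reactant end of the path. With the saddle point and the minima on both sides kept as optimised at B3LYP-D3(BJ)/def2-SVP, the barrier in electronic energy above the minimum at the reactant end of the path in the gas phase comes to 86.6 kcal/mol at B3LYP-D3(BJ)/def2-SVP, 94.9 kcal/mol at M06-2X/def2-TZVP and 93.4 kcal/mol at ωB97M-V/def2-TZVP. The blind forecast of 68.0 kcal/mol for the barrier in electronic energy above the minimum at the reactant end of the path at ωB97M-V/def2-TZVP//B3LYP-D3(BJ)/def2-SVP in the gas phase was 25.4 kcal/mol too low. The step as a whole has a reaction energy in electronic energy between the minima at the two ends of the path at ωB97M-V/def2-TZVP//B3LYP-D3(BJ)/def2-SVP in the gas phase that comes to -3.0 kcal/mol.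

Next the geometry of the saddle point, where the calculation finds a single imaginary frequency of 775i cm-1. For the forming carbon-carbon bond the optimised structures have C9-C1 measuring 1.54 Å at the product end of the path and C9-C1 measuring 2.13 Å at the transition state. The forecast of 2.15 Å for C9-C1 was 0.02 Å too long, which counts as a hit. For the breaking carbon-oxygen bond the same structures have C9-O6 measuring 1.42 Å at the reactant end of the path and C9-O6 measuring 2.11 Å at the transition state. The forecast of 1.95 Å for C9-O6 was 0.16 Å too short. The ring of four reacting atoms holds C8-C1 measuring 2.34 Å and C8-O6 measuring 2.39 Å.

Now the electronic side of the same structure. Bond orders are Wiberg bond orders in the IAO basis and charges are IAO charges, at B3LYP-D3(BJ)/def2-SVP. Of the forming pair, the bond order of C8-O6 at the transition state, 0.15, is smaller than that of C9-C1, 0.37. Of the breaking pair, the bond order of C8-C1 at the transition state, 0.24, and that of C9-O6, 0.24, are about the same. On the forming side, C9-C1 has covered 37% of the way to its product bond order at the transition state, and C8-O6 has covered 14% of the way to its product bond order. On the breaking side, C8-C1 has covered 75% of the way to its product bond order, and C9-O6 has covered 77% of the way to its product bond order. Turning to the motion at the saddle point, of the stretching of the four forming and breaking bonds in the imaginary mode, C9-C1 makes up 42%, and of the stretching of the four forming and breaking bonds in the imaginary mode, C9-O6 makes up 40%. The four bonds give a synchronicity of 0.67 at the transition state. On average the four forming and breaking bonds stand at 51% of their change in bond order at the transition state. The blind forecast that the transition state would be central holds: this is a central transition state.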